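`N#Cc1cccc([N:1]=[N+:4]=[N-:2])c1.C[C:8]#[CH:3]`

The bonds N1-C8 and N2-C3 are the ones to be made in `N#Cc1cccc([N:1]=[N+:4]=[N-:2])c1.C[C:8]#[CH:3]>>C[c:8]1[n:1](-c2cccc(C#N)c2)[n:4][n:2][cH:3]1`. The step drawn here, read from left to right, is a 1,3-dipolar cycloaddition of an azide to an alkyne.

Two molecules stand on the left. One is an aryl azide: a benzene ring that carries a cyano group and, in the meta position to it, a chain of three nitrogens, N1, N4 and N2. N1 is the nitrogen attached to the benzene ring, N4 bears a formal positive charge, and the terminal N2 bears a formal negative charge. The other molecule is propyne, whose triple bond joins C8, the carbon bearing the methyl group, to C3, the terminal carbon bearing a hydrogen. One molecule stands on the right: a triazole with the cyanophenyl group on a ring nitrogen, drawn with no formal charges. Its ring has five atoms, three nitrogens in a row and two carbons. N1-C8 is a new bond between the aryl-bearing nitrogen and the methyl-bearing carbon. N2-C3 is a new bond between the terminal nitrogen and the hydrogen-bearing carbon. The drawing marks no bond as broken: N1-N4, N4-N2 and C8-C3 join the same atom pairs on the right as on the left, now as ring bonds, and C8-C3 is no longer a triple bond.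

Both reaction energies are taken between the separate, relaxed molecules of the two sides, the reactant side's energy being taken off the product side's; a single level serves throughout, B3LYP-D3(BJ)/def2-SVP in the gas phase, for geometries and harmonic frequencies too; throughout this class two molecules become one. For this step the calculation gives a reaction energy of -69.4 kcal/mol in electronic energy and of -64.2 kcal/mol with zero-point energy: its correction is +5.2 kcal/mol. Every vibration keeps some energy even at absolute zero, its zero-point energy; one molecule made from two has more vibrations than the two had together. Across all classes, over 22,029 computed steps in which two molecules become one (none larger than 28 non-hydrogen atoms), the correction has a median of +4.5 kcal/mol, and four in five lie between +3.4 kcal/mol and +5.6 kcal/mol; where no class is known, add 4.5 kcal/mol to the electronic reaction energy and keep a margin of 1.1 kcal/mol. That count is mostly of cycloadditions, though, and a whole class of any kind can lie outside its margin. Among 427 counted steps of this class the median correction is +4.9 kcal/mol; +4.3 kcal/mol to +5.3 kcal/mol holds four in five; this step's own correction lies inside that range. The reaction energy with zero-point energy of a further step of this class is estimated by its electronic reaction energy plus 4.9 kcal/mol, the margin being 0.6 kcal/mol (how far that range reaches from its median); the two margins come from how far the corrections scatter; the error of the level itself is in neither. The coarser rule, worked on this step, gives -64.9 kcal/mol where the calculation has -64.2 kcal/mol: 0.7 kcal/mol apart, inside the coarser rule's margin of 1.1 kcal/mol. By the class's median, -69.4 kcal/mol plus 4.9 kcal/mol, the estimate for this step is -64.5 kcal/mol: a gap of 0.3 kcal/mol to the computed -64.2 kcal/mol, inside the class's margin of 0.6 kcal/mol; of the two the class's rule lands nearer.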